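Look first at what sits on the reacting atoms in `COC(=O)[N:4]=[N+:6]=[N-:2].O=C(C(F)(F)F)[C:3]1=[CH:7]CCC1>>COC(=O)[N:4]1[N:6]=[N:2][C@@:3]2(C(=O)C(F)(F)F)CCC[C@@H:7]12`. In the azide, N4 carries the ester group, and N6 stands between N4 and the terminal N2. The alkene is built on a ring of five carbons. Its double bond joins C3, which bears the trifluoroacetyl group, to C7, which bears one hydrogen. Two bonds form: N4-C7 and N2-C3. C7 is joined to N4 and C3 to N2, so a new ring closes through N6.

As drawn, from left to right, this step is a 1,3-dipolar cycloaddition of an azide to an alkene.

What should these structures cost? The forecaster judged both partners to be electron-poor. It reasoned that the ester group on N4 and the trifluoroacetyl group on C3 would both pull density away. It expected weakened orbital matching and a barrier above that of a simple alkyl azide with a plain alkene. It thought the approach of N2 to the substituted carbon C3 would be hard. It reasoned, mistakenly, that this direction of addition would run against the polarisation of the two partners; in fact the addition joins the azide's nucleophilic end, N4, to the alkene's electrophilic carbon, C7.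

What should the step release? The forecaster reasoned that two new single bonds in place of two pi bonds would release energy. It expected the fused product with its quaternary carbon to give part of that back. It expected the conjugation lost at C3 and N4 to cost something too.

How high is the climb? Unless something else is named, an energy here is an electronic energy at ωB97M-V/def2-TZVP on geometries from B3LYP-D3(BJ)/def2-SVP in the gas phase and a barrier is counted from the separated molecules. The calculation gives a 16.6 kcal/mol barrier in electronic energy above the separated molecules at ωB97M-V/def2-TZVP//B3LYP-D3(BJ)/def2-SVP in the gas phase.

The blind forecast of 24.0 kcal/mol for the barrier in electronic energy above the separated molecules at ωB97M-V/def2-TZVP//B3LYP-D3(BJ)/def2-SVP in the gas phase turned out 7.4 kcal/mol too high.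

From where else can the climb be counted? The path has a minimum at its reactant end, where the two partners sit in a complex. That starting point gives a 22.3 kcal/mol barrier in electronic energy above the complex of the two partners at ωB97M-V/def2-TZVP//B3LYP-D3(BJ)/def2-SVP in the gas phase.

How far apart do the two zeros lie? Counted from the complex of the two partners the barrier in electronic energy at B3LYP-D3(BJ)/def2-SVP in the gas phase is 9.2 kcal/mol higher than counted from the separated molecules. One caution: in a basis of this size each partner borrows the other's basis functions once the two are close, which lowers the complex and the transition state by a few kcal/mol against the separated molecules (basis-set superposition).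

What happens when the method changes? The geometries stay as they are, and only the energy evaluation on them is replaced.

With the saddle point and the minima on both sides kept as optimised at B3LYP-D3(BJ)/def2-SVP, the barrier in electronic energy above the separated molecules in the gas phase comes to 9.6 kcal/mol at B3LYP-D3(BJ)/def2-SVP, 18.2 kcal/mol at B3LYP/6-31G(d), 15.0 kcal/mol at M06-2X/6-311+G(d,p), 19.6 kcal/mol at ωB97X-D/def2-TZVP and 16.6 kcal/mol at ωB97M-V/def2-TZVP. Each of these can be read against the method of the geometries. From B3LYP-D3(BJ)/def2-SVP to B3LYP/6-31G(d)//B3LYP-D3(BJ)/def2-SVP the barrier, counted from the separated molecules, rises by 8.6 kcal/mol; both barriers are in electronic energy in the gas phase. Next, from B3LYP-D3(BJ)/def2-SVP to M06-2X/6-311+G(d,p)//B3LYP-D3(BJ)/def2-SVP the barrier, counted from the separated molecules, rises by 5.4 kcal/mol; both barriers are in electronic energy in the gas phase. Then, from B3LYP-D3(BJ)/def2-SVP to ωB97X-D/def2-TZVP//B3LYP-D3(BJ)/def2-SVP the barrier, counted from the separated molecules, rises by 10.0 kcal/mol; both barriers are in electronic energy in the gas phase.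

Where does the step lead? The path ends with a reaction energy that comes to -22.9 kcal/mol in electronic energy between the minima at the two ends of the path at ωB97M-V/def2-TZVP//B3LYP-D3(BJ)/def2-SVP in the gas phase. The step also carries a reaction energy that comes to -17.1 kcal/mol in electronic energy between the minima at the two ends of the path at B3LYP-D3(BJ)/def2-SVP in the gas phase. The two sides show a reaction energy that comes to -29.4 kcal/mol in electronic energy between the separate, relaxed molecules of the two sides at ωB97M-V/def2-TZVP//B3LYP-D3(BJ)/def2-SVP in the gas phase.

The blind forecast of -23.0 kcal/mol for the reaction energy in electronic energy between the separate, relaxed molecules of the two sides at ωB97M-V/def2-TZVP//B3LYP-D3(BJ)/def2-SVP in the gas phase turned out 6.4 kcal/mol too high.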